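Question: for the step `C[CH:9]1[CH:8](O)[C:5]1(C)[C:4](O)=[O:2]>>C/[CH:9]=[C:8](/O)[C:5](C)=[C:4](O)[OH:2]`, what did a forecaster who saw only the structures expect of the barrier, of the changing bonds and of the look of the transition state, and what does the calculation give?

The forecaster pictured a three-membered ring opening coupled to a hydrogen shift, all in a single transition state. It reasoned that six electrons would be redistributed around a cyclic arrangement of six atoms, so that no radical or ionic intermediate should be needed. The forecaster argued that opening the small ring would pay back a good part of the cost of breaking the bond from carbon to hydrogen. It thought that the hydroxyl group on the carbon giving up the hydrogen would weaken that bond and would stabilise the growing double bond beside it. The two methyl groups were expected to help the new alkene ends a little. Against this, the forecaster reasoned that the oxygen of a carboxylic acid should be a poorer taker of hydrogen than that of an aldehyde or ketone, and that the product should be a high-lying form of the acid. From these opposing points it expected a barrier that could be reached without great difficulty. For the geometry, the forecaster expected the ring bond to be considerably stretched and the hydrogen to sit roughly between its old carbon and its new oxygen. The forecaster judged bond breaking and bond making to be balanced, and it assumed that the energies of the two sides would not be strongly biased. It therefore expected a central transition state.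

Now the structures as drawn. The reactant `C[CH:9]1[CH:8](O)[C:5]1(C)[C:4](O)=[O:2]` holds a three-membered ring of C5, C8 and C9. C8 bears a hydroxyl group and H8, C9 bears a methyl group, and C5 bears a methyl group and the acid carbon C4, whose doubly bonded oxygen is O2. In the product `C/[CH:9]=[C:8](/O)[C:5](C)=[C:4](O)[OH:2]` the ring is gone. Between the two drawings O2-H8 forms, C8-H8 breaks and C5-C9 breaks. C8-C9 rises to a double bond, C4-C5 rises to a double bond, and C4-O2 drops to a single bond. The reacting atoms O2, C4, C5, C9, C8 and H8 form a ring of six atoms at the transition state.

What does that one picture at the saddle point look like? The calculation gives lengths of 1.04 Å for O2-H8 and 1.82 Å for C8-H8 and 1.97 Å for C5-C9 at the transition state. A word on terms: by bond order is meant the Wiberg bond order in the IAO basis, by charge the IAO charge, at B3LYP-D3(BJ)/def2-SVP on the data set's geometries. On the hydrogen's two bonds the calculation gives O2-H8 with a bond order of 0.64 at the transition state and C8-H8 with a bond order of 0.21. The ring bond appears as C5-C9 with a bond order of 0.42. On how far each of the hydrogen's two bonds has come: O2-H8 stands at 79% of its change in bond order, and C8-H8 stands at 79% of its change in bond order. For the ring bond, C5-C9 stands at 54% of its change in bond order. On the hydrogen's new bond and the ring bond: at the transition state, O2-H8 is further along than C5-C9. Over all three, on average the three forming and breaking bonds stand at 70% of their change in bond order at the transition state. The calculation also puts a charge of 0.31 e on H8 and a charge of -0.48 e on O2.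

How high does the saddle point lie? For the energies, the level is B3LYP-D3/TZVP in the gas phase and the energies are given in electronic energy, unless something else is named; a barrier is counted from the reactant as the data set optimised it on its own. Bond orders and charges are ours, at B3LYP-D3(BJ)/def2-SVP on the geometries of the RGD1 data set; the energies are that set's own, at B3LYP-D3/TZVP; the set assigned the saddle point to this reaction with a trained classifier, and it reports no path followed from it at a DFT level. The calculation gives a barrier of 72.0 kcal/mol in electronic energy at B3LYP-D3/TZVP in the gas phase (above the reactant as the data set optimised it on its own). Between the two sides it gives an 11.1 kcal/mol reaction energy in electronic energy at B3LYP-D3/TZVP in the gas phase (between the molecules of the two sides, each as the data set optimised it on its own). At this level, the calculation makes the step more uphill than the forecaster's assumption of no strong bias suggested. For the back reaction it gives a reverse barrier in electronic energy at B3LYP-D3/TZVP in the gas phase (above the product as the data set optimised it on its own) that comes to 60.9 kcal/mol.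

The verdicts come item by item. On the barrier: the blind forecast of 33.0 kcal/mol for the barrier in electronic energy at B3LYP-D3/TZVP in the gas phase (above the reactant as the data set optimised it on its own) came out 39.0 kcal/mol too low. On the new bond to oxygen: the blind forecast of 1.30 Å for O2-H8 at the transition state came out 0.26 Å too long. On the ring bond: the forecast of 2.15 Å for C5-C9 came out 0.18 Å too long. On the look of the transition state: the blind forecast that the transition state would be central does not hold: this is a late transition state.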